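Look at the board with me: `C[c:10]1[n:6][cH:2][cH:4][n:11][n:1]1.CN(C)[CH:7]=[CH2:8]>>CN(C)[C@H:7]1[C@:10]2(C)[N:6]=[CH:2][C@@H:4]([N:11]=[N:1]2)[CH2:8]1`. The step drawn here, read from left to right, is a Diels-Alder reaction of an azine with an alkene. Which bonds have to be made? Two: C10-C7 forms, and C4-C8 forms. And which have to be broken? None outright: every other change here is a change of bond order.

What carries these atoms? The azine `C[c:10]1[n:6][cH:2][cH:4][n:11][n:1]1` is a six-membered ring of three carbons and three nitrogens, running C10, N6, C2, C4, N11, N1 and back to C10. C10 bears a methyl group, C2 and C4 bear one hydrogen each, and the three nitrogens bear no substituent. You see that N1 and N11 are neighbours, while N6 stands between C10 and C2. The alkene `[CH2:8]=[CH:7]N(C)C` has two carbons: C7 bears a hydrogen and a dimethylamino group, and C8 is a methylene end. Neither molecule carries a formal charge.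

Where does the alkene attach? At C10 and C4, which have two ring atoms between them on either side: C7, with its dimethylamino group, goes to the methyl-bearing C10, and C8 goes to C4.

Now the remaining bonds. C7-C8 drops to a single bond. In the azine ring, C10-N1 drops to a single bond, C10-N6 drops to a single bond, N11-C4 drops to a single bond and C2-C4 drops to a single bond. N1-N11 rises to a double bond, and N6-C2 rises to a double bond.

What is new in the product `CN(C)[C@@H:7]1[CH2:8][C@H:4]2[CH:2]=[N:6][C@:10]1(C)[N:1]=[N:11]2`? Two bridgehead carbons, C10 with its methyl group and C4 with its hydrogen, are linked by three bridges of two atoms each: N6 and C2, N1 and N11, C7 and C8.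

In this class two molecules meet at the saddle point; level, geometries and harmonic frequencies: B3LYP-D3(BJ)/def2-SVP, gas phase; both barriers count from the separated molecules. Vibrations keep half a quantum each even at absolute zero: the zero-point energy; its change on the way to the saddle point goes into the barrier. In electronic energy 13.8 kcal/mol, with zero-point energy 15.8 kcal/mol: this reaction's correction comes to +2.0 kcal/mol. 223 reactions of the class are counted: their median correction is +1.8 kcal/mol, and four of five run from +1.5 kcal/mol to +2.1 kcal/mol. A margin of 0.3 kcal/mol around the electronic barrier plus 1.8 kcal/mol took in at least four in five of these reactions: keep it for a further reaction. Here: 15.6 kcal/mol by the sum, 15.8 kcal/mol by the calculation: 0.2 kcal/mol apart, inside the margin.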